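Put yourself where the forecaster stood. It could see the two structures, the bonds that change, the level and the medium. What could it not see? Any number of the calculation. You start from the same drawing: `F[C:7]([CH:4]=[CH2:8])=[CH2:1].CS[C:3]1=[CH:2]C(=O)C=CC1=O>>CS[C@:3]12C(=O)C=CC(=O)[C@H:2]1[CH2:1][C:7](F)=[CH:4][CH2:8]2`.

The step drawn here, read from left to right, is a Diels-Alder reaction. Partner A is `[CH2:8]=[CH:4][C:7](=[CH2:1])F`, which bears C1, C4, C7 and C8, and partner B is `CS[C:3]1=[CH:2]C(=O)C=CC1=O`, which bears C2 and C3.

Now read the structures with me. Partner A bears fluorine on C7. Partner B bears a methylthio group on C3, C2 carries a hydrogen, and each of these two carbons sits next to a carbonyl carbon. C8-C3 forms and C1-C2 forms, and in the product a new six-membered ring holds C1, C2, C3, C8, C4 and C7. C4-C7 rises to a double bond, while C8-C4, C7-C1 and C3-C2 each drop to a single bond.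

What would you make of this with only the drawing in hand? The forecaster reasoned that the two new bonds should develop unevenly. It expected the methylthio group to make C3 a reluctant end for C8 to approach. It also expected the sulfur lone pair to push electron density into the double bond at that carbon. The bare methine carbon C2 was expected to be the more electrophilic end, but that premise is probably mistaken, since the sulfur lone pair sends its electron density to the far carbon, C2, rather than to C3. The forecaster thought that the fluorine on C7 would make C1 the more nucleophilic end of partner A. The forecaster concluded that C1-C2 would be the shorter bond at the transition state and that C8-C3 would be the longer one.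

And how hard should the step be? The forecaster expected a moderately easy reaction. It expected the fluorine to slow partner A slightly and the methylthio group to dampen partner B somewhat. The forecaster also expected a strongly exothermic ring closure, and it concluded that the transition state would be early.

Now turn to the calculation, which locates a saddle point with a single imaginary frequency of 492i cm-1. How long are the forming bonds there? The optimised structure has C8-C3 at 2.67 Å at the transition state. The forecast of 2.45 Å for C8-C3 came out 0.22 Å too short. At the other end of partner A stands C1-C2 at 1.98 Å. The forecast of 2.15 Å for C1-C2 came out 0.17 Å too long. For scale, you can set beside these C8-C3 at 1.54 Å at the product end of the path and C1-C2 at 1.55 Å.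

Next, look at the bonds themselves. The bond orders are of Wiberg's kind, in the IAO basis and the charges are IAO charges, at B3LYP-D3(BJ)/def2-SVP. The saddle point carries a C8-C3 bond order of 0.18 at the transition state and a C1-C2 bond order of 0.49. The chain of partner A shows a C4-C7 bond order of 1.31, a C8-C4 bond order of 1.60 and a C7-C1 bond order of 1.35. In partner B you find a C3-C2 bond order of 1.33. Put as progress, C8-C3 has made 18% of its change in bond order, and C1-C2 has made 50% of its change in bond order. On average the two forming bonds stand at 34% of their change in bond order. The blind forecast that the transition state would be early holds: this is an early transition state.

What moves in the imaginary mode? Of the stretching of the two forming bonds in the imaginary mode, C1-C2 makes up 90%.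

That brings you to the energies. Here the level is ωB97M-V/def2-TZVP//B3LYP-D3(BJ)/def2-SVP in the gas phase, energies are told in electronic energy and a barrier is measured from the separated molecules, save where something else is named. Begin with the frontier orbitals of the two partners. The gap from the HOMO of partner B to the LUMO of partner A at B3LYP-D3(BJ)/def2-SVP, 5.3 eV, is larger than the gap from the HOMO of partner A to the LUMO of partner B at B3LYP-D3(BJ)/def2-SVP, 3.0 eV. Which way does charge travel? Partner A has given up 0.15 e of charge at the transition state, and partner B has taken up 0.15 e of charge at the transition state.

What does it cost to bend the partners into shape? The electronic distortion energy of partner A at B3LYP-D3(BJ)/def2-SVP in the gas phase, 18.1 kcal/mol, is larger than that of partner B, 10.9 kcal/mol. Against that stands an electronic interaction energy of -20.4 kcal/mol between the two distorted partners at the transition state at B3LYP-D3(BJ)/def2-SVP in the gas phase. The 18.1 kcal/mol of electronic energy to distort partner A, the 10.9 kcal/mol of electronic energy to distort partner B and the electronic interaction energy of -20.4 kcal/mol between them add up to the barrier of 8.6 kcal/mol in electronic energy above the separated molecules at B3LYP-D3(BJ)/def2-SVP in the gas phase.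

Across the whole step, the calculation arrives at a reaction energy that comes to -44.0 kcal/mol between the separate, relaxed molecules of the two sides, in electronic energy at ωB97M-V/def2-TZVP//B3LYP-D3(BJ)/def2-SVP in the gas phase. And the climb itself? It comes out as a barrier of 16.1 kcal/mol above the separated molecules, in electronic energy at ωB97M-V/def2-TZVP//B3LYP-D3(BJ)/def2-SVP in the gas phase. The blind forecast of 18.0 kcal/mol for the barrier in electronic energy above the separated molecules at ωB97M-V/def2-TZVP//B3LYP-D3(BJ)/def2-SVP in the gas phase came out 1.9 kcal/mol too high, which counts as a hit.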